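The first partner, `CC/[CH:9]=[N+:3](/C)[O-:2]`, carries an ethyl group and a hydrogen on C9, a methyl group on N3, and a formal negative charge on O2 next to the formal positive charge on N3. The second partner, `COC(=O)[C:6]#[C:8]C(F)(F)F`, is an alkyne with two unlike ends. C6 bears the methyl ester group, and C8 bears the trifluoromethyl group.

The product `CC[C@@H:9]1[N:3](C)[O:2][C:6](C(=O)OC)=[C:8]1C(F)(F)F` shows what has to happen. C9-C8 forms and O2-C6 forms, so a ring of five atoms closes, made up of C9, N3, O2, C6 and C8. In the drawn structures C9-N3 drops to a single bond, and the triple bond of the alkyne is a double bond in the product. The ester group ends up on the ring carbon next to oxygen, and the trifluoromethyl group on the ring carbon next to C9.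

Three questions are open. How high is the climb? Where on the path does the transition state lie? And do the two new bonds close together, or one after the other?

Two conventions are needed to follow the path. On the energies: unless something else is named, an energy here is an electronic energy at B3LYP-D3(BJ)/def2-SVP in the gas phase, and a barrier is counted from the complex of the two partners. On the bonds: by bond order is meant the Wiberg bond order in the IAO basis, by charge the IAO charge.

What to look at near the reactant end is the two gaps that have to close, from C9 to C8 and from O2 to C6. In the calculation, 3% into the stretch of the path in which the bonds change, the electronic energy at B3LYP-D3(BJ)/def2-SVP in the gas phase stands at 5.8 kcal/mol above the complex of the two partners; C9-C8 is 2.69 Å long (bond order 0.07), O2-C6 is 2.57 Å long (0.07).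

How high does the energy go from there? The top of the path is an 11.4 kcal/mol barrier in electronic energy above the complex of the two partners at B3LYP-D3(BJ)/def2-SVP in the gas phase. On the same geometries, the second method yields a 13.8 kcal/mol barrier in electronic energy above the complex of the two partners at ωB97M-V/def2-TZVP//B3LYP-D3(BJ)/def2-SVP in the gas phase.

Where does that top lie? According to the computed path, the transition state comes at 44% of the stretch of the path in which the bonds change. The reacting atoms form a ring of five atoms there.

Beyond the top, the thing to watch is again the pair of new bonds, carbon to carbon on one side and oxygen to carbon on the other, each with its length and its bond order. On the product side, 76% into the stretch of the path in which the bonds change, the electronic energy at B3LYP-D3(BJ)/def2-SVP in the gas phase stands at 3.6 kcal/mol below the complex of the two partners; C9-C8 is 1.66 Å long (bond order 0.84), O2-C6 is 1.82 Å long (0.68).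

What remains is the question of sequence for the two ring-closing bonds. The calculation finds that along the path C9-C8 changes before O2-C6.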